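Trust the drawn structures first, and make every other claim show its number. Start at the reactant end of the path, where each bond of the two partners is still the bond as drawn: `C[O-:2].CC(C)[CH2:1][S+:8](C)C>>CC(C)[CH2:1][O:2]C.C[S:8]C`. The left side holds two ions. In `C[O-:2]` the negative charge stands on O2, and O2 is bonded to a single carbon, that of a methyl group. In `CC(C)[CH2:1][S+:8](C)C` the positive charge stands on S8, and S8 is bonded to three carbons: two methyl carbons and C1. C1 is a methylene carbon with two hydrogens, and its other neighbour is a carbon that carries two methyl groups and one hydrogen. The right side holds two neutral molecules. In `CC(C)[CH2:1][O:2]C` O2 now stands between C1 and its methyl carbon. In `C[S:8]C` S8 is bonded to its two methyl carbons alone.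

As drawn, from left to right, this step is a bimolecular nucleophilic substitution at an onium salt by an anion.

Lay the two sides next to each other and count. One new bond, O2-C1, forms. One bond, C1-S8, breaks. The remaining bonds read the same on both sides, and the right side carries no formal charge at all. The drawn structures leave open the height of the climb and the place of the transition state on the path. Those questions go to the calculation, and its terms come now. Unless something else is named, barriers are counted from the complex of the two partners and given in electronic energy, in a conductor-like polarizable continuum model of acetonitrile, at B3LYP-D3(BJ)/ma-def2-SVP (with p functions on hydrogen); the geometries were optimised in that medium too. Charges are IAO charges and bond orders are Wiberg bond orders in the IAO basis. The path has a single stage.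

How far apart do O2 and C1 stand on the climb, how far C1 and S8, and at what energy? Once 24% of the stretch of the path in which the bonds change lies behind, the electronic energy at B3LYP-D3(BJ)/ma-def2-SVP (with p functions on hydrogen) in a conductor-like polarizable continuum model of acetonitrile has come to 13.6 kcal/mol above the complex of the two partners; O2-C1 measures 2.32 Å (bond order 0.19), C1-S8 measures 2.15 Å (0.66).

Where, then, does the transition state lie on the path? 32% of the stretch of the path in which the bonds change lies before the transition state. Is that per cent also a measure of how far the bond changes have come at that point? Judged by how far the bond changes have come at the transition state, 33% on average (under 40% early, over 60% late), the transition state is early; the per cent of the stretch says where it lies on the way, which is another measure. How high does that transition state stand? The calculation gives a 14.2 kcal/mol barrier at B3LYP-D3(BJ)/ma-def2-SVP (with p functions on hydrogen) in a conductor-like polarizable continuum model of acetonitrile, in electronic energy, above the complex of the two partners. Beside it stands a 17.2 kcal/mol barrier at ωB97M-V/def2-TZVP//B3LYP-D3(BJ)/ma-def2-SVP (with p functions on hydrogen) in a conductor-like polarizable continuum model of acetonitrile, in electronic energy, above the complex of the two partners.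

Past the transition state, what lengths and bond orders do O2-C1 and C1-S8 show? Once 77% of the stretch of the path in which the bonds change lies behind, the electronic energy at B3LYP-D3(BJ)/ma-def2-SVP (with p functions on hydrogen) in a conductor-like polarizable continuum model of acetonitrile has come to 4.7 kcal/mol below the complex of the two partners; O2-C1 measures 1.76 Å (bond order 0.74), C1-S8 measures 2.62 Å (0.11). From the point at 77% of that stretch the energy has 32.9 kcal/mol yet to fall to the minimum at the product end of the path. For the whole step the calculation reports a -37.6 kcal/mol reaction energy at B3LYP-D3(BJ)/ma-def2-SVP (with p functions on hydrogen) in a conductor-like polarizable continuum model of acetonitrile, in electronic energy, between the minima at the two ends of the path.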